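`Clc1ccc([C:5]#[N+:9][S-:4])cc1.c1coc([C:1]#[CH:6])n1>>Clc1ccc(-[c:5]2[n:9][s:4][c:1](-c3ncco3)[cH:6]2)cc1`

`Clc1ccc([C:5]#[N+:9][S-:4])cc1.CO[C:1]#[CH:6]>>CO[c:1]1[s:4][n:9][c:5](-c2ccc(Cl)cc2)[cH:6]1`

Read from left to right, both reactions drawn here are of one class: each is a 1,3-dipolar cycloaddition of a nitrile sulfide to an alkyne.

One change separates the two drawings: the group on C1 of the alkyne. In the oxazol-2-yl member C1 carries an oxazole ring, five-membered, joined through the ring carbon that lies between its oxygen and its nitrogen. In the methoxy member C1 carries a methoxy group, joined through its oxygen. The nitrile sulfide is the same molecule in both: a para-chlorophenyl ring on C5, C5 triply bonded to N9, and S4 on N9, with the formal plus charge on N9 and the formal minus charge on S4. Each alkyne is terminal: C1 and C6 are triply bonded, and C6 carries the hydrogen. Two bonds form in each member, C5-C6 and S4-C1. As drawn, none breaks. Note for later: the changed group sits directly on a reacting atom, C1, one end of the new bond S4-C1. Each product is an isothiazole, a five-membered ring running S4, N9, C5, C6, C1. The chlorophenyl ring stays on C5, next to N9, C6 keeps its hydrogen, and C1, next to S4, holds the group of its member.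

The barriers are given at B3LYP-D3(BJ)/def2-SVP, in the gas phase, all of them; both members' barriers are counted from the separated molecules; which barrier is the lower is said only for gaps over 1.0 kcal/mol; the geometries come from B3LYP-D3(BJ)/def2-SVP for both kinds of energy, the harmonic frequencies from the same level; zero-point-corrected means that the zero-point energy of the harmonic vibrations is added to the electronic energy.

In electronic energy, the oxazol-2-yl member has a barrier of 5.0 kcal/mol and the methoxy member one of 7.8 kcal/mol, a gap of 2.8 kcal/mol with the oxazol-2-yl member as the lower.

In the zero-point-corrected energy the barrier is 5.3 kcal/mol for the oxazol-2-yl member and 8.1 kcal/mol for the methoxy member: the two lie 2.8 kcal/mol apart, and the oxazol-2-yl member has the lower barrier.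

From electronic energy to the zero-point-corrected energy the oxazol-2-yl member's barrier moves by +0.3 kcal/mol and the methoxy member's by +0.3 kcal/mol: taken as the methoxy member's barrier less the oxazol-2-yl member's, the gap is +2.8 kcal/mol before the change and after, the same to the tenth.

For the 312 pairs counted in this class, which 247 reactions make up, a single barrier moves by a median of 0.4 kcal/mol, the gap of a pair by a median of 0.1 kcal/mol, signs left aside; eight of ten gaps stay within 0.3 kcal/mol; 99 of the pairs have a gap that is called in electronic energy: in the zero-point-corrected energy the order is kept in 96 of these, turned round in none and too close to call in 3; this pair is among those counted.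

As for a further pair of this class, take the gap in electronic energy as the estimate of the gap in the zero-point-corrected energy, usually to within 0.3 kcal/mol; a single barrier is another matter: its median move, 0.4 kcal/mol, is at least twice the gap's, 0.1 kcal/mol; the 0.3 kcal/mol comes from the spread of the gaps' moves and says nothing of the error of the harmonic treatment.

With 0.0 kcal/mol, the move of this pair's gap lies within the allowance of 0.3 kcal/mol; the oxazol-2-yl member has the lower barrier in electronic energy and in the zero-point-corrected energy alike: the order holds.

How often such an estimate holds was counted on some computed cases of the class; for further cases it may hold less often.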